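Look at the groups around the reacting atoms in `C/[C:4](N)=[N:8]\[NH:7][C:5](=O)O>>C[C@:4]1(N)[N:8]([C:5](=O)O)[NH:7]1`. On the left side, C4 carries a methyl group and an amino group, and a double bond joins it to N8. N8 carries no hydrogen and no other group: beyond that double bond it has only its single bond to N7. N7 carries one hydrogen and the carbon C5, and C5 belongs to a carboxyl group, with one doubly bonded oxygen and one hydroxyl group. A class means here the same pattern of bonds that form, break or change their order, between the same elements; its members are steps of two public data sets, computed anew.

What has to change to get from the left side to the right? Count the changes: two bonds form, one breaks, and one changes its order. Take the carboxyl group. On the left it stands on N7, on the right on N8. The N7-C5 bond breaks, and C5-N8 is a new bond. What does N7 bind in its place? It binds C4, and N7-C4 is the second new bond. The C4-N8 bond drops to a single bond. The bond between the two nitrogens stands on both sides of the arrow, and C5 keeps both of its oxygens.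

What do the reacting atoms look like at the saddle point? There they form a ring of four atoms.

And what is new on the right? It is a three-membered ring of C4, N7 and N8, with the methyl and amino groups on C4, the carboxyl group on N8 and the hydrogen on N7.

Both barriers are electronic energies in the gas phase, counted from the minimum at the reactant end of the path, on geometries from B3LYP-D3(BJ)/def2-SVP. 78.1 kcal/mol at B3LYP/def2-SVP, 78.2 kcal/mol at B3LYP-D3(BJ)/def2-SVP: this step's barrier moves by +0.1 kcal/mol between the two. The class's own record, 101 steps computed alike: a median move of -0.6 kcal/mol, eight of ten from -1.7 kcal/mol to +0.2 kcal/mol: this step lies inside that span. Add the class's median to a barrier at B3LYP/def2-SVP: in eight of ten or more of these steps the sum lay within 1.1 kcal/mol of the barrier at B3LYP-D3(BJ)/def2-SVP; on a next step of the class allow for as much. On this step itself 78.1 kcal/mol with the median added gives 77.5 kcal/mol, 0.7 kcal/mol from the 78.2 kcal/mol at B3LYP-D3(BJ)/def2-SVP: within that allowance; with nothing added the two barriers lie 0.1 kcal/mol apart; this step is itself among the 101 steps counted.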